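What has to happen to the ring in `CN(C)C(=O)[C:7]1=[C:4](Cl)[CH2:6][O:9][C:8](=O)[CH2:3]1>>CN(C)C(=O)[C:7]([C:4](Cl)=[CH2:6])=[CH2:3].O=[C:8]=[O:9]`, and how high is the barrier?

Start with the bonds. Two bonds have to break: C3-C8 and C6-O9. Both are ring bonds, and between them lies O9-C8, which joins the two atoms that leave. C3-C7 rises to a double bond, C4-C6 rises to a double bond, and O9-C8 rises to a double bond. C7-C4 drops to a single bond. No two atoms that stand apart in the reactant end up bonded to each other.

Now take the reactant, `CN(C)C(=O)[C:7]1=[C:4](Cl)[CH2:6][O:9][C:8](=O)[CH2:3]1`. It is a six-membered ring with one oxygen atom in it, and the ring contains an ester group. Walk round it from the ring double bond. C7 and C4 carry that double bond; C7 bears the dimethylamide group and C4 bears the chlorine atom. C4 is joined to the methylene carbon C6, C6 to the ring oxygen O9, O9 to the carbonyl carbon C8, and C8 to the methylene carbon C3, and C3 is joined back to C7.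

Check the atoms one at a time. C3 gives up C8 and ends doubly bonded to C7, as a methylene end. C6 gives up O9 and ends doubly bonded to C4, as the other methylene end. C8 keeps its carbonyl oxygen and ends doubly bonded to O9, so the fragment that leaves has one carbon and two oxygens: `O=C=O`. The four carbons C3, C7, C4 and C6 stay in one chain, and that chain is the diene `[CH2:6]=[C:4](Cl)[C:7](=[CH2:3])C(=O)N(C)C`. The dimethylamide group and the chlorine atom stay on the two inner carbons, C7 and C4. The ring is gone in both products, and one molecule has become two.

What does all of that cost?

No structure was relaxed in a solvent: each number there rests on single points at the gas-phase geometries and is set against the gas phase; energies are electronic, at B3LYP-D3(BJ)/def2-SVP, the barrier counted from the minimum at the reactant end of the path; 0.5 kcal/mol or less counts as about the same. For the path from the ring to the diene and carbon dioxide, the calculation finds a barrier of 44.3 kcal/mol in the gas phase. The conductor-like model lowers the barrier by 3.3 kcal/mol in acetonitrile and lowers it by 1.5 kcal/mol in toluene. SMD lowers the barrier by 3.0 kcal/mol in acetonitrile and lowers it by 0.9 kcal/mol in toluene. Between the conductor-like model and SMD the barrier differs most for toluene: by 0.6 kcal/mol, SMD's being the higher. By charge is meant the IAO charge. The labelled atoms are C3, C4, C6, C7, C8 and O9, the ring atoms as drawn: C3-C8 and C6-O9 break, C3-C7, C4-C6 and O9-C8 rise to double bonds, and C7-C4 drops to a single bond. The labelled atoms bear 0.16 e more charge, whatever its sign, at the transition state than at the reactant end of the path. In every 100 steps computed alike whose labelled atoms bear over 0.10 e more charge, signs aside, at the transition state, acetonitrile in the conductor-like model lowers the barrier in 64, raises it in 16 and leaves it about the same in 20: this step belongs to the 64 with the lower barrier; in SMD acetonitrile lowers this step's barrier.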